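The bonds to be made and broken are read from the labelled reaction `COC(=O)[C:4](/[CH:7]=[N:9]/C1CCCC1)=[N+:8]=[N-:2]>>COC(=O)[c:4]1[cH:7][n:9](C2CCCC2)[n:2][n:8]1`. One bond forms, N9-N2, and it joins the two ends of a chain of atoms running N2, N8, C4, C7, N9. Nothing breaks: every bond drawn in the reactant has its counterpart in the product, and the remaining changes along the chain are changes of bond order. N9-C7, the double bond of the imine, drops to a single bond. C7-C4, a single bond in the reactant, gains double-bond character, and C4-N8, drawn as a double bond there, drops to a single bond. N8-N2 is drawn as a double bond at the end of the diazo group, with the negative formal charge on N2 and the positive one on N8; in the product it is a bond of the ring. C4 is the diazo carbon, and it carries the ester group on both sides of the arrow. C7 keeps its hydrogen, and the cyclopentyl group stays on N9. The imine double bond is drawn with the cyclopentyl group trans to C4. In the product, N9 is bonded to C7, to N2 and to the cyclopentyl carbon, and the ring reads N9, N2, N8, C4, C7 and back to N9. The product is a triazole, drawn without formal charges. Its ring is five-membered, with two carbons and three nitrogens. The whole change is an isomerisation: one molecule goes in and one comes out, with the same atoms.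

No structure was relaxed in a solvent: each number there rests on single points at the gas-phase geometries and is set against the gas phase; energies are electronic, at B3LYP-D3(BJ)/def2-SVP, the barrier counted from the minimum at the reactant end of the path; 0.5 kcal/mol or less counts as about the same. In the calculation, closing the ring at N9-N2 faces a barrier of 6.6 kcal/mol in the gas phase. With the conductor-like model, acetonitrile lowers the barrier by 0.1 kcal/mol; toluene leaves it unchanged to the tenth of a kcal/mol: both count as about the same as in the gas phase. The ester group on C4 is drawn unchanged on both sides of the arrow. With SMD, acetonitrile lowers the barrier by 0.8 kcal/mol; toluene lowers it by 0.8 kcal/mol. C7 is the one ring carbon that carries hydrogen in `COC(=O)[c:4]1[cH:7][n:9](C2CCCC2)[n:2][n:8]1`. Between the conductor-like model and SMD the barrier differs most for toluene: by 0.8 kcal/mol, SMD's being the lower. Charges are IAO charges. The labelled atoms are the diazo nitrogens N2 and N8, the diazo carbon C4, and the imine carbon C7 and nitrogen N9 as drawn, and the bonds that change at them are N9-N2, C7-C4, N9-C7, C4-N8 and N8-N2. Signs aside, the labelled atoms bear 0.21 e less charge at the transition state than at the reactant end of the path. Take 100 steps computed alike whose labelled atoms bear over 0.10 e less charge, signs aside, at the transition state: acetonitrile in the conductor-like model lowers the barrier in 31 of them, leaves it about the same in 35 and raises it in 34; this step is among the 35 with about the same barrier; in SMD acetonitrile lowers this step's barrier.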